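`COc1ccc([C@@H:6]2[CH:3]=[C:4](C(F)(F)F)[O:5]2)cc1>>COc1ccc(/[CH:6]=[CH:3]/[C:4](C(F)(F)F)=[O:5])cc1`

`C[Si](C)(C)[C@H:6]1[CH:3]=[C:4](C(F)(F)F)[O:5]1>>C[Si](C)(C)/[CH:6]=[CH:3]/[C:4](C(F)(F)F)=[O:5]`

The two reactions shown share their class: either one, taken from left to right as drawn, is a four-electron ring opening of a 2H-oxete.

The 4-methoxyphenyl member and the trimethylsilyl member share the same reacting core. On the left-hand side, each has a four-membered ring built from one oxygen atom and three carbon atoms. In that ring, O5 links C4 to C6, C3 also links C4 to C6, and a double bond joins C3 and C4. C4 carries the trifluoromethyl group, C3 carries one hydrogen atom, and C6 carries one hydrogen atom beside the group that varies. The right-hand side of each reaction is an open chain in which C6, C3, C4 and O5 stand in a row. The O5-C6 bond breaks, and the ring is lost. C3-C6 rises to a double bond, O5-C4 rises to a double bond, and C4-C3 drops to a single bond. The one group that is changed stands on C6. In the 4-methoxyphenyl member it is a benzene ring with a methoxy group opposite the point of attachment, joined to C6 through a ring carbon. In the trimethylsilyl member it is a silicon atom with three methyl groups, joined to C6 through silicon. On each side of each reaction the group therefore sits directly on an atom whose bonds change. On the left-hand side that atom is bonded to O5, and on the right-hand side it is the end of the chain, three bonds from O5.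

Either member's reaction energy is a difference between the reactant and the product, each at its lowest located minimum: right-hand side less left-hand side; the structures of reactants and products were optimised once, in the gas phase, and both media use them; lower means further towards the negative; at 1.0 kcal/mol or less apart, two reaction energies are too close to call; the reaction energies compared are electronic ones, from the single level B3LYP-D3(BJ)/def2-SVP. Taken in the gas phase, the reaction energy is -34.6 kcal/mol in the 4-methoxyphenyl member's case and -27.7 kcal/mol in the trimethylsilyl member's: the 4-methoxyphenyl member is lower in reaction energy by 6.9 kcal/mol. For the reaction energy in a conductor-like polarizable continuum model of toluene the calculation returns -35.4 kcal/mol for the 4-methoxyphenyl member and -28.0 kcal/mol for the trimethylsilyl member; the two differ by 7.4 kcal/mol, with the 4-methoxyphenyl member the lower. On paper, the trimethylsilyl member's reaction forwards and the 4-methoxyphenyl member's backwards add up to an exchange, whose energy is the trimethylsilyl member's reaction energy less the 4-methoxyphenyl member's. On going from the gas phase to the conductor-like model of toluene the reaction energy of the 4-methoxyphenyl member shifts by -0.8 kcal/mol, the one of the trimethylsilyl member by -0.3 kcal/mol: the difference goes from +6.9 kcal/mol to +7.4 kcal/mol, a change of 0.5 kcal/mol. The count for this class covers 368 pairs built from 264 reactions: the median shift of a reaction energy is 0.5 kcal/mol in size, the median change of a difference 0.3 kcal/mol; eight in ten differences change by 0.6 kcal/mol or less; a lower member can be named in the gas phase in 303 pairs: in the conductor-like model of toluene the same member is lower in 295, the other in none, and the call is too close in 8; this pair was itself counted. On a further pair from this class, the difference in the conductor-like model of toluene can be put equal to the one in the gas phase, a rule that is off by 0.6 kcal/mol or less eight times out of ten; the lower member stays the lower in 295 of 303 pairs that can be ranked; the 0.3 kcal/mol of a difference compares with 0.5 kcal/mol for a reaction energy on its own: larger, though not double; agreement between the two settings is counted; the accuracy of the continuum model is a separate matter. The rule, applied to this pair, misses by 0.5 kcal/mol, within the 0.6 kcal/mol allowed; and the 4-methoxyphenyl member keeps the lower reaction energy from the gas phase to the conductor-like model of toluene.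

How often such an estimate holds was counted on some computed cases of the class; for further cases it may hold less often.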